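`C=C/[CH:7]=[N+:6](/C)[CH2-:2].CO[C:5]#[CH:1]>>C=C[C@@H:7]1[N:6](C)[CH2:2][CH:1]=[C:5]1OC`

`C=C/[CH:7]=[N+:6](/C)[CH2-:2].c1cncc([C:5]#[CH:1])c1>>C=C[C@@H:7]1[N:6](C)[CH2:2][CH:1]=[C:5]1c1cccnc1`

One class holds both reactions shown: taken from left to right as drawn, either one is a 1,3-dipolar cycloaddition of an azomethine ylide to an alkyne.

In both the methoxy member and the 3-pyridyl member, the same azomethine ylide stands on the left-hand side. Its C7 carries a vinyl group and is double-bonded to N6, which bears a methyl group and the positive formal charge, while C2 is a methylene end with the negative formal charge. Beside it stands a terminal alkyne, with hydrogen on C1 and the changed group on C5. The right-hand side of each reaction is one neutral molecule with a five-membered ring of C7, N6, C2, C1 and C5. It has two bonds that the left-hand side has not, C7-C5 and C2-C1, and these close the ring. No pair of bonded atoms is parted: C7-N6 drops to a single bond, and C5-C1, triple on the left-hand side, drops to a double bond. The one group changed is the one on C5. The methoxy member has a methoxy group there, joined through its oxygen; the 3-pyridyl member has a 3-pyridyl group, joined through a ring carbon. On both sides of each reaction, that group sits on C5, an atom whose bonds change: on an alkyne carbon at the left, on a carbon of the ring double bond at the right.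

For both members the reaction energy is taken between the separate, relaxed molecules of the two sides, right-hand side less left-hand side; only the level changes; the reaction energies stay electronic and in the gas phase; structures are not part of the comparison: reactants and products are those optimised at B3LYP-D3(BJ)/def2-SVP for both levels; a difference of 1.0 kcal/mol or less is too close to call; above that, the lower reaction energy is the more negative or less positive one.

At B3LYP-D3(BJ)/def2-SVP the reaction energy of the methoxy member is -87.3 kcal/mol and that of the 3-pyridyl member -77.8 kcal/mol: the methoxy member is lower in reaction energy by 9.5 kcal/mol.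

At B3LYP-D3(BJ)/def2-TZVP the methoxy member shows a reaction energy of -79.6 kcal/mol, the 3-pyridyl member one of -70.3 kcal/mol: the methoxy member is lower in reaction energy by 9.3 kcal/mol.

Subtracting the methoxy member's reaction energy from the 3-pyridyl member's gives the energy of a formal exchange: the 3-pyridyl member's reaction forwards, the methoxy member's backwards.

Putting B3LYP-D3(BJ)/def2-TZVP in place of B3LYP-D3(BJ)/def2-SVP shifts the methoxy member's reaction energy by +7.7 kcal/mol and the 3-pyridyl member's by +7.5 kcal/mol; that takes the difference from +9.5 kcal/mol to +9.3 kcal/mol: a change of 0.2 kcal/mol.

The count for this class covers 545 pairs built from 374 reactions: the median shift of a reaction energy is 7.3 kcal/mol in size, the median change of a difference 0.5 kcal/mol; eight in ten differences change by 0.9 kcal/mol or less; 468 pairs can be ranked at B3LYP-D3(BJ)/def2-SVP, and at B3LYP-D3(BJ)/def2-TZVP the ranking is unchanged in 448, reversed in none and lost, as too close, in 20; this pair was itself counted.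

On a further pair from this class, no correction is applied: the difference at B3LYP-D3(BJ)/def2-SVP is taken over at B3LYP-D3(BJ)/def2-TZVP, and eight times out of ten that misses by 0.9 kcal/mol or less; in 448 of the 468 ranked pairs the lower member stays the same; for a single reaction energy the median shift is 7.3 kcal/mol, two times the difference's 0.5 kcal/mol or more; the accuracy of either level is not what these counts test.

In this pair the difference changes by 0.2 kcal/mol, within the rule's 0.9 kcal/mol; the methoxy member stays the lower member, at B3LYP-D3(BJ)/def2-SVP and at B3LYP-D3(BJ)/def2-TZVP.

How often such an estimate holds was counted on some computed cases of the class; for further cases it may hold less often.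

On the same geometries the more reliable ωB97M-V/def2-TZVP gives reaction energies of -92.5 kcal/mol for the methoxy member and -82.7 kcal/mol for the 3-pyridyl member.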